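As drawn, `COC(=O)[C@H:7]1[CH2:2][C:1](=O)[O:9]1>>COC(=O)[CH:7]=[CH2:2].O=[C:1]=[O:9]` has a methyl ester group on C7, which also bears one hydrogen and the ring oxygen O9. The step drawn here, read from left to right, is a loss of carbon dioxide from a beta-lactone ([2+2] cycloreversion to an alkene). The reactant is a four-membered ring of C7, C2, C1 and O9. C7 is its one stereocentre, and the alkene product has none. Next to C7 stands C2, a methylene carbon with two hydrogens. C1 is the lactone carbonyl carbon, with its outer oxygen, and it is joined to C2 and O9. The products are methyl acrylate, which holds C7 and C2, and carbon dioxide, which holds C1 and O9. C2-C1 breaks and C7-O9 breaks. C2-C7 rises to a double bond in methyl acrylate, and O9-C1 rises to a double bond in carbon dioxide. Every structure stays as optimised in the gas phase; a solvent model changes the energy alone; every barrier here is an electronic energy at B3LYP-D3(BJ)/def2-SVP; each barrier stands above the reactant at its lowest located minimum. From the gas phase to a conductor-like polarizable continuum model of toluene this step's barrier goes from 39.0 kcal/mol to 38.9 kcal/mol; that makes a shift of -0.1 kcal/mol. With 172 steps of this class counted, the same change of medium shifts the barrier by -2.1 kcal/mol in the median, and by -3.5 kcal/mol to -0.3 kcal/mol in eight of ten; this step is one of the counted; it lies above that span. Turning to a further step of this class, take 2.1 kcal/mol off its barrier in the gas phase to estimate the one in the conductor-like model of toluene; the margin that goes with the estimate is 1.8 kcal/mol, the farthest that the span runs from its median; that margin is on the change of medium alone; at 1.8 kcal/mol the margin is over half of the median's 2.1 kcal/mol: the rule says which way the barrier shifts rather than how far. Worked through for this step, 39.0 kcal/mol less 2.1 kcal/mol equals 36.9 kcal/mol; the barrier computed in the conductor-like model of toluene is 38.9 kcal/mol; the two lie 2.0 kcal/mol apart, outside the margin; without the 2.1 kcal/mol of the rule the gap is 0.1 kcal/mol, the smaller of the two: here the 2.1 kcal/mol takes the estimate further off.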